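The forecaster in this case had the drawn structures, the bonds that change, the level, the medium and the question before it. It had no number from the calculation: no energy, no distance and no charge. The energies of the orbitals, the distortion of each partner and the bond orders at the saddle point lay outside its view as well. The drawing it worked from is `CC(C)[C:1]#[N+:7][O-:8].Cl[CH:5]=[CH2:6]>>CC(C)[C:1]1=[N:7][O:8][CH2:6][C@@H:5]1Cl`.

The step drawn here, read from left to right, is a 1,3-dipolar cycloaddition of a nitrile oxide to an alkene. Partner A is `CC(C)[C:1]#[N+:7][O-:8]`, which bears C1, N7 and O8, and partner B is `[CH2:6]=[CH:5]Cl`, which bears C5 and C6.

In partner A, N7 stands between C1 and O8, with the formal positive charge on N7 and the formal negative charge on O8. The isopropyl group stands on C1. In partner B, C5 and C6 are the two alkene carbons: the chlorine stands on C5, and C6 is a methylene end. Two bonds form, C1-C5 and O8-C6, and a ring of five atoms closes in the product, running from C1 through N7, O8, C6 and C5 back to C1. The triple bond C1-N7 of the drawing appears as a double bond in that ring, and C5-C6 drops to a single bond. The drawing leaves three matters open: the height of the barrier, the lengths of the new bonds at the saddle point, and the place of that point along the path.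

The forecaster reasoned that the isopropyl group on C1 would raise the barrier slightly. The forecaster judged that the chlorine on C5 would activate the alkene only weakly in either direction. The forecaster inferred a barrier for this step from the barriers that it assumed for additions of nitrile oxides to simple alkenes. For the geometry, it reasoned that a carbon-carbon bond would form between heavier orbital lobes. C1-C5 was thought to be the shorter of the two new bonds at the saddle point, and O8-C6 was expected to be the longer. The chlorine on C5 and the isopropyl group on C1 should keep the difference between them moderate. Both new bonds should still be long at that point compared with their final values, and the alkene double bond should be only partly weakened. The forecaster reasoned that forming two new bonds and a ring would release much energy. The forecaster concluded that the transition state would be early.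

The energies now enter. The setting, unless another is named: electronic energy, ωB97M-V/def2-TZVP//B3LYP-D3(BJ)/def2-SVP, the gas phase, with a barrier measured from the separated molecules. The cost of reaching the saddle point divides between the partners and their contact: the 19.3 kcal/mol of electronic energy to distort partner A, the 5.7 kcal/mol of electronic energy to distort partner B and the electronic interaction energy of -15.4 kcal/mol between them add up to the barrier of 9.6 kcal/mol in electronic energy above the separated molecules at B3LYP-D3(BJ)/def2-SVP in the gas phase. On the frontier orbitals, the gap from the HOMO of partner B to the LUMO of partner A at B3LYP-D3(BJ)/def2-SVP, 7.7 eV, is larger than the gap from the HOMO of partner A to the LUMO of partner B at B3LYP-D3(BJ)/def2-SVP, 6.5 eV. For the height of the step, the calculation arrives at a 14.4 kcal/mol barrier at ωB97M-V/def2-TZVP//B3LYP-D3(BJ)/def2-SVP in the gas phase, in electronic energy, above the separated molecules, and the blind forecast of 14.0 kcal/mol for the barrier in electronic energy above the separated molecules at ωB97M-V/def2-TZVP//B3LYP-D3(BJ)/def2-SVP in the gas phase lies 0.4 kcal/mol under the calculated value and counts as a hit. Across the whole step it records a -48.1 kcal/mol reaction energy at ωB97M-V/def2-TZVP//B3LYP-D3(BJ)/def2-SVP in the gas phase, in electronic energy, between the separate, relaxed molecules of the two sides.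

The geometry comes next. On the way from the two partners to the ring, the path runs in one stage. The optimised structure has C1-C5 measuring 2.18 Å at the transition state, and the forecast of 2.20 Å for C1-C5 is 0.02 Å longer than the calculated value and counts as a hit. The other new bond appears as O8-C6 measuring 2.26 Å, and the forecast of 2.40 Å for O8-C6 is 0.14 Å longer than the calculated value and counts as a hit. For scale, the finished ring has C1-C5 measuring 1.51 Å at the product end of the path and O8-C6 measuring 1.44 Å.

Electronic structure gives the remaining view of the saddle point. Charges are IAO charges and bond orders are Wiberg bond orders in the IAO basis, at B3LYP-D3(BJ)/def2-SVP. At the oxygen end of the dipole the path carries O8 with a charge of -0.39 e at the reactant end of the path and then O8 with a charge of -0.32 e at the transition state. The new bonds carry a bond order of 0.32 for C1-C5 and a bond order of 0.26 for O8-C6. Within the two partners stand a bond order of 2.11 for C1-N7, a bond order of 1.63 for C5-C6 and a bond order of 1.39 for N7-O8. C1-C5 has covered 32% of the way to its product bond order, and O8-C6 has covered 27% of the way to its product bond order. On average the two forming bonds stand at 29% of their change in bond order. The two new bonds share a synchronicity of 0.92 at the transition state. On the place of the saddle point along the path, the blind forecast that the transition state would be early holds: the transition state is early.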